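`CO/[C:2](=[N:1]\C)[N-:8][N+:7]#[C:9]c1ccccc1F`

Start with what the drawing demands, and trust nothing beyond it. One bond has to be made, C9-N1, and the drawing marks none as broken: `CO/[C:2](=[N:1]\C)[N-:8][N+:7]#[C:9]c1ccccc1F>>CO[c:2]1[n:1](C)[c:9](-c2ccccc2F)[n:7][n:8]1`. As drawn, from left to right, this step is a ring closure of an N-imidoyl nitrile imine to a 4H-1,2,4-triazole.

Do not take that name on trust; read the atoms. In the reactant, C9 carries the phenyl ring with its fluorine and stands triply bonded to N7, which bears the formal plus charge. N8 bears the formal minus charge and is joined to C2. C2 carries the methoxy group and a double bond to N1, and N1 carries the methyl group. The atoms run as a chain from C9 through N7, N8 and C2 to N1, so the new bond C9-N1 joins the two ends of that chain.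

Now the other side of the arrow. C2 keeps the methoxy group, N1 keeps the methyl group, and C9 keeps the phenyl ring. The formal charges on N7 and N8 are gone from the drawing. The product carries a five-membered ring of three nitrogens and two carbons.

One bond drawn on the arrow is plainly too little to go on, so the other atoms need watching as well. Here the bond orders are of Wiberg's kind, in the IAO basis. Among the bonds whose computed order moves, N8-C2 gains double-bond character, while the orders of C9-N7 and C2-N1 go down.

For the energies, what follows is electronic energy at B3LYP-D3(BJ)/def2-SVP in the gas phase, with each barrier counted from the minimum at the reactant end of the path, wherever nothing else is named. The path runs in two stages through a single transition state, with no minimum between them.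

Where does the transition state lie? The transition state comes at 19% of the stretch of the path in which the bonds change.

How high does it stand? The calculation places it at a barrier of 6.0 kcal/mol in electronic energy above the minimum at the reactant end of the path at B3LYP-D3(BJ)/def2-SVP in the gas phase, beside a barrier of 5.0 kcal/mol in electronic energy above the minimum at the reactant end of the path at ωB97M-V/def2-TZVP//B3LYP-D3(BJ)/def2-SVP in the gas phase.

Early or late? Judged by how far the bond change has come at the transition state, 13% (under 40% early, over 60% late), the transition state is early; the per cent of the stretch says where it lies on the way, which is another measure.

Back to the atoms C9 and N1: how far apart do they stand on the product side of the transition state? The point at 25% of the stretch of the path in which the bonds change has an electronic energy at B3LYP-D3(BJ)/def2-SVP in the gas phase of 5.8 kcal/mol above the minimum at the reactant end of the path, with 2.38 Å for C9-N1 (bond order 0.23).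

Where on the path does C9-N1 reach the middle of its change? C9-N1 reaches half of its change at 55% of the stretch of the path in which the bonds change.

And how short does C9-N1 get at the far side of the stretch? The point at 97% of the stretch of the path in which the bonds change has an electronic energy at B3LYP-D3(BJ)/def2-SVP in the gas phase of 31.1 kcal/mol below the minimum at the reactant end of the path, with 1.50 Å for C9-N1 (bond order 1.08).

The point at 97% of that stretch is not the path's end: its energy stands 17.3 kcal/mol above the minimum at the product end of the path. The step as a unit carries a -48.4 kcal/mol reaction energy in electronic energy between the minima at the two ends of the path at B3LYP-D3(BJ)/def2-SVP in the gas phase. With the geometries unchanged, a better level, ωB97M-V/def2-TZVP, gives this step a reaction energy of -57.0 kcal/mol.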